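Let us begin at the reactant end of the path and read the reaction as drawn: `CCOc1cc[n:9]cc1.C[CH2:2][Cl:4]>>CCOc1cc[n+:9]([CH2:2]C)cc1.[Cl-:4]`. As drawn, from left to right, this step is a Menshutkin-type alkylation of an azine at nitrogen by an alkyl halide.

At this end you have two neutral molecules. Take the one on the left. Its ring has six atoms, five carbons and one nitrogen, and an ethoxy group sits on the ring carbon opposite the nitrogen. That nitrogen is N9. Now take the one on the right: a chain of two carbons with a chlorine at one end. The carbon holding the chlorine is C2, and the chlorine is Cl4.

Cross the arrow and compare. N9 now carries a positive formal charge and an ethyl group, joined through C2, and Cl4 stands alone as a chloride with a negative charge. You can check the balance yourself: neutral on the left, one positive and one negative centre on the right. The ring and the ethoxy group are drawn as they were. Read the change off with me: N9-C2 forms and C2-Cl4 breaks. C2 is the one carbon that trades a partner, Cl4 for N9. Everything we ask from here on concerns those two bonds and the energy along the way.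

You need the terms for the walk. Unless something else is named, an energy here is an electronic energy at B3LYP-D3(BJ)/ma-def2-SVP (with p functions on hydrogen) in a conductor-like polarizable continuum model of acetonitrile, and a barrier is counted from the complex of the two partners; the geometries were optimised in that medium too. Also, by bond order is meant the Wiberg bond order in the IAO basis, by charge the IAO charge. The path has a single stage.

Now put your finger on N9 and on C2, and keep Cl4 in view. In the calculation, 27% into the stretch of the path in which the bonds change, the electronic energy at B3LYP-D3(BJ)/ma-def2-SVP (with p functions on hydrogen) in a conductor-like polarizable continuum model of acetonitrile stands at 12.6 kcal/mol above the complex of the two partners; N9-C2 is 2.39 Å long (bond order 0.15), C2-Cl4 is 2.19 Å long (0.65).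

Stay with C2, the atom that both bonds share. Where does the transition state lie? The transition state comes at 41% of the stretch of the path in which the bonds change. How far have N9-C2 and C2-Cl4 changed there? The two forming and breaking bonds have made 40% of their change in bond order at the transition state, on average: by that measure (under 40% early, over 60% late) it is central; where it lies on the way, in per cent of the stretch, is another measure. And how high does the transition state stand? The calculation arrives at a barrier of 14.4 kcal/mol in electronic energy above the complex of the two partners at B3LYP-D3(BJ)/ma-def2-SVP (with p functions on hydrogen) in a conductor-like polarizable continuum model of acetonitrile. Beside it stands a barrier of 21.4 kcal/mol in electronic energy above the complex of the two partners at ωB97M-V/def2-TZVP//B3LYP-D3(BJ)/ma-def2-SVP (with p functions on hydrogen) in a conductor-like polarizable continuum model of acetonitrile.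

Go on past the transition state. Read N9-C2 and C2-Cl4 once more. On the computed path, 51% into the stretch of the path in which the bonds change, the electronic energy at B3LYP-D3(BJ)/ma-def2-SVP (with p functions on hydrogen) in a conductor-like polarizable continuum model of acetonitrile stands at 13.4 kcal/mol above the complex of the two partners; N9-C2 is 2.13 Å long (bond order 0.40), C2-Cl4 is 2.46 Å long (0.33). Mind you, the point at 51% of that stretch is not the path's end: its energy stands 39.0 kcal/mol above the minimum at the product end of the path. For the step as a whole, the computed value is a -25.6 kcal/mol reaction energy in electronic energy between the minima at the two ends of the path at B3LYP-D3(BJ)/ma-def2-SVP (with p functions on hydrogen) in a conductor-like polarizable continuum model of acetonitrile. B3LYP-D3(BJ)/ma-def2-SVP puts this step's reaction energy too low: on the same geometries ωB97M-V/def2-TZVP gives -16.9 kcal/mol.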